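`CC(=O)[C:4](C)=[N+:3]=[N-:6].c1coc([C:9]#[CH:8])n1`

The ring to watch has five atoms: C4, N3 and N6 of the diazo unit, then C9 and C8 of the alkyne. The reaction as drawn: `CC(=O)[C:4](C)=[N+:3]=[N-:6].c1coc([C:9]#[CH:8])n1>>CC(=O)[C@@:4]1(C)[N:3]=[N:6][C:9](c2ncco2)=[CH:8]1`. As drawn, from left to right, this step is a 1,3-dipolar cycloaddition of a diazo compound to an alkyne. C4 carries a methyl group and a carbonyl group, and C9 carries a five-membered ring with oxygen and nitrogen in it. Two bonds form, C4-C8 and N6-C9, so the five atoms close into a ring. C4-N3 drops to a single bond, and C8-C9 is drawn triple on the left and double on the right.

One saddle point lies between the two ends. How high is it, in which kind of energy, and counted from where?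

To fix the terms, unless the sentence names something else, read every energy as electronic energy at ωB97M-V/def2-TZVP on geometries from B3LYP-D3(BJ)/def2-SVP in the gas phase and every barrier as measured from the separated molecules. Bare electronic energy comes first, and the calculation gives the step a 14.4 kcal/mol barrier at ωB97M-V/def2-TZVP//B3LYP-D3(BJ)/def2-SVP in the gas phase, in electronic energy, above the separated molecules. Zero-point energy enters next, with a 15.0 kcal/mol barrier at ωB97M-V/def2-TZVP//B3LYP-D3(BJ)/def2-SVP in the gas phase, in electronic energy with zero-point energy, above the separated molecules. Enthalpy is the next kind, and here the step carries a 14.7 kcal/mol barrier at ωB97M-V/def2-TZVP//B3LYP-D3(BJ)/def2-SVP in the gas phase, in enthalpy, above the separated molecules. Free energy comes after that, and the step shows a 26.8 kcal/mol barrier at ωB97M-V/def2-TZVP//B3LYP-D3(BJ)/def2-SVP in the gas phase, in free energy (harmonic, 1 atm), above the separated molecules. The barrier, counted from the separated molecules, rises by 12.4 kcal/mol when free energy (harmonic, 1 atm) takes the place of electronic energy at B3LYP-D3(BJ)/def2-SVP in the gas phase. Now the low modes: treated after Grimme, they give a 28.2 kcal/mol barrier at ωB97M-V/def2-TZVP//B3LYP-D3(BJ)/def2-SVP in the gas phase, in free energy (low modes after Grimme, 1 atm), above the separated molecules.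

The standard state of a free energy for dissolved species is the reference concentration at which every species is taken to stand. Changing the standard state gives two further numbers. With harmonic modes the step has a 24.9 kcal/mol barrier at ωB97M-V/def2-TZVP//B3LYP-D3(BJ)/def2-SVP in the gas phase, in free energy (harmonic, 1 M), above the separated molecules. With low modes after Grimme it has a 26.3 kcal/mol barrier at ωB97M-V/def2-TZVP//B3LYP-D3(BJ)/def2-SVP in the gas phase, in free energy (low modes after Grimme, 1 M), above the separated molecules.

From where is the barrier counted? Up to here the zero was the separated molecules. The two partners also form a complex, and that minimum at the reactant end of the path is the other zero. How far apart do the two zeros lie? Counted from the complex of the two partners the barrier in electronic energy at B3LYP-D3(BJ)/def2-SVP in the gas phase is 9.1 kcal/mol higher than counted from the separated molecules. Keep basis-set superposition in mind: with a double-zeta basis, partners that sit close use each other's basis functions, so the complex and the saddle point both come out a few kcal/mol too low relative to the separated molecules. Now back to the complex as the zero for the remaining barriers. Taken from the complex, the saddle point shows a 21.3 kcal/mol barrier at ωB97M-V/def2-TZVP//B3LYP-D3(BJ)/def2-SVP in the gas phase, in electronic energy, above the complex of the two partners. The free-energy figure with low modes from that zero is a 22.2 kcal/mol barrier at ωB97M-V/def2-TZVP//B3LYP-D3(BJ)/def2-SVP in the gas phase, in free energy (low modes after Grimme, 1 atm), above the complex of the two partners.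

A second calculation has a reaction energy of -39.3 kcal/mol at B3LYP-D3(BJ)/def2-SVP in the gas phase, in electronic energy, between the minima at the two ends of the path. The step ends on a reaction energy of -45.3 kcal/mol at ωB97M-V/def2-TZVP//B3LYP-D3(BJ)/def2-SVP in the gas phase, in electronic energy, between the minima at the two ends of the path.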